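Exam question: follow the step `C[n:8]1[n:9][n:2][c:3](-c2ccc(-c3cc(F)cc(F)c3)o2)[n:6]1>>C[N-:8][N+:6]#[C:3]c1ccc(-c2cc(F)cc(F)c2)o1.[N:9]#[N:2]` from the reactant end of its path to the product end, and say where the transition state lies and how high the barrier is.

At the reactant end stands `C[n:8]1[n:9][n:2][c:3](-c2ccc(-c3cc(F)cc(F)c3)o2)[n:6]1`, and its ring is closed. The tetrazole is a ring of five atoms, four nitrogens and one carbon. Read round it, the atoms are N8, N9, N2, C3 and N6, and N6 is bonded back to N8. N8 carries the methyl group. C3 carries a furan ring, joined through a carbon next to the furan oxygen; the other carbon next to that oxygen bears a phenyl ring with two fluorine atoms. As drawn, from left to right, this step is a loss of dinitrogen from a 2,5-disubstituted tetrazole to a nitrile imine.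

Two bonds of the ring break in the drawing, C3-N2 and N8-N9. N9 and N2 then stand apart from the rest of the molecule, joined only to each other, and leave as `N#N`. The other fragment is `C[N-:8][N+:6]#[C:3]c1ccc(-c2cc(F)cc(F)c2)o1`: N6 keeps both its neighbours, C3 and N8, and the drawing gives C3-N6 a triple bond, a formal positive charge on N6 and a formal negative charge on N8. The furan ring, the phenyl ring and the methyl group take no part in the bonds drawn as breaking.

What the drawing leaves open is how high the path climbs and where on it the transition state stands. For the numbers that answer this, the level is B3LYP-D3(BJ)/def2-SVP in the gas phase and the energies are given in electronic energy, unless something else is named; a barrier is counted from the minimum at the reactant end of the path. The bond orders are of Wiberg's kind, in the IAO basis. The path has a single stage.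

What do C3-N2 and N8-N9 look like on the climb towards the saddle point? At 51% of the stretch of the path in which the bonds change the electronic energy at B3LYP-D3(BJ)/def2-SVP in the gas phase is 43.7 kcal/mol above the minimum at the reactant end of the path, with C3-N2 at 1.76 Å (bond order 0.59), N8-N9 at 2.09 Å (0.39).

Where does the transition state lie? The transition state comes at 54% of the stretch of the path in which the bonds change.

How high is the barrier? The step has a barrier in electronic energy above the minimum at the reactant end of the path at B3LYP-D3(BJ)/def2-SVP in the gas phase that comes to 43.8 kcal/mol. Beside it stands a barrier in electronic energy above the minimum at the reactant end of the path at ωB97M-V/def2-TZVP//B3LYP-D3(BJ)/def2-SVP in the gas phase that comes to 51.9 kcal/mol.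

How far have the two breaking bonds changed at the transition state? The two breaking bonds have made 67% of their change in bond order at the transition state, on average: by that measure (under 40% early, over 60% late) it is late; where it lies on the way, in per cent of the stretch, is another measure.

Past the saddle point, the atoms to watch are again C3 and N2, and N8 and N9. At 98% of the stretch of the path in which the bonds change the electronic energy at B3LYP-D3(BJ)/def2-SVP in the gas phase is 30.7 kcal/mol above the minimum at the reactant end of the path, with C3-N2 at 2.40 Å (bond order 0.08), N8-N9 at 2.54 Å (0.08). At 98% of that stretch the path is not yet at its end: the energy there lies 8.9 kcal/mol above the minimum at the product end of the path. The calculation gives a reaction energy in electronic energy between the minima at the two ends of the path at B3LYP-D3(BJ)/def2-SVP in the gas phase that comes to 21.8 kcal/mol.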